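The bonds to be made and broken in `C/[N:9]=[CH:1]/[CH:5]=[N+:7]=[N-:8]>>C[n:9]1[cH:1][cH:5][n:7][n:8]1` can be named from the drawing: N9-N8 forms, and no bond breaks. Everything else that alters is a matter of bond order. The reactant is an open chain of five heavy atoms, N9, C1, C5, N7 and N8, with a methyl group on N9 at one end. N9 is the imine nitrogen, doubly bonded to C1. C1 and C5 each carry one hydrogen and are joined by a single bond. C5 bears the diazo group, in which N7 has the formal positive charge and the terminal N8 the formal negative charge. Joining the two ends of the chain closes a five-membered ring of three nitrogens and two carbons, and the two formal charges are gone from the drawing of the product, `C[n:9]1[cH:1][cH:5][n:7][n:8]1`. The methyl group stays on N9, and the hydrogens stay on C1 and C5. No atom enters or leaves: reactant and product are isomers, so this is one molecule closing on itself, with no partner. In a drawing of the product with localized double bonds, N9-C1 and C5-N7 drop to single bonds and C1-C5 rises to a double bond. How high is the barrier to this closure?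

No structure was relaxed in a solvent: each number there rests on single points at the gas-phase geometries and is set against the gas phase; energies are electronic, at B3LYP-D3(BJ)/def2-SVP, the barrier counted from the minimum at the reactant end of the path; 0.5 kcal/mol or less counts as about the same. For the closure of N8 onto N9, the calculation finds a barrier of 7.9 kcal/mol in the gas phase. The conductor-like model raises the barrier by 0.4 kcal/mol in acetonitrile and raises it by 0.3 kcal/mol in toluene: both count as about the same as in the gas phase. SMD lowers the barrier by 0.3 kcal/mol in acetonitrile and lowers it by 0.5 kcal/mol in toluene: both count as about the same as in the gas phase. Between the conductor-like model and SMD the barrier differs most for toluene: by 0.8 kcal/mol, SMD's being the lower. The methyl group on N9 lies outside the ring of the product as drawn. Charges are IAO charges. The labelled atoms are the five of the chain as drawn, the imine nitrogen N9, the carbons C1 and C5, and the diazo nitrogens N7 and N8, and the bonds that change at them are N9-N8, C1-C5, N9-C1, C5-N7 and N7-N8. At the transition state the labelled atoms bear 0.22 e less charge, signs aside, than at the reactant end of the path. Of every 100 steps computed alike whose labelled atoms bear over 0.10 e less charge, signs aside, at the transition state, acetonitrile in the conductor-like model lowers the barrier in 31, leaves it about the same in 36 and raises it in 33: this step is one of the 36 with about the same barrier; in SMD acetonitrile leaves this step's barrier about the same.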